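The reactant `[H]/N=[C:3](/N)[N:7](O)[N:5]=[O:8]` carries three groups on N7: the amidine carbon C3, a hydroxyl group, and the nitroso nitrogen N5, which is doubly bonded to O8. C3 itself bears an imine nitrogen and an amino group. In the product `[H]/N=[C:3](/N)[O:8]/[N:5]=[N:7]/O` the same amidine carbon sits on O8, and the hydroxyl group is still attached to N7. Two events can be read off the drawn structures. The bond N7-C3 breaks, and the bond C3-O8 forms. Alongside them N7-N5 rises to a double bond and N5-O8 drops to a single bond. The reacting atoms C3, N7, N5 and O8 form a ring of four atoms at the transition state, so the amidine carbon shifts from nitrogen to oxygen across the nitroso group within one molecule.

From the structures alone, the forecaster reasoned that the two nitrogen atoms on C3 would let this carbon carry partial positive charge and travel as a cation-like fragment. It reasoned that N7 would keep the departing electron pair and feed it into the link to N5. The forecaster thought that this help would ease a four-centre shift, but that the cramped ring and the loss of a full single bond would still keep the barrier demanding. A cation-like departure should let N7-C3 stretch before O8 comes within bonding distance of C3. The forecaster expected the new bonds of the product to pull the transition state toward the reactant side, and it reasoned that the head start of the breaking bond would push it back toward the middle. No intermediate or plateau was expected, so the path should pass smoothly over a single transition state.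

Two conventions are needed for following the path: the level is B3LYP-D3(BJ)/def2-SVP in the gas phase and the energies are given in electronic energy, unless something else is named; a barrier is counted from the minimum at the reactant end of the path. In addition, by bond order is meant the Wiberg bond order in the IAO basis, by charge the IAO charge.

The place to look at the start is the distance between C3 and O8 across the ring, set against the bond from C3 to N7: 2% into the stretch of the path in which the bonds change, the electronic energy at B3LYP-D3(BJ)/def2-SVP in the gas phase stands at 14.1 kcal/mol above the minimum at the reactant end of the path; C3-O8 is 2.46 Å long (bond order 0.02), N7-C3 is 1.53 Å long (0.84). The top of the path comes next. The calculation finds a barrier of 34.4 kcal/mol in electronic energy above the minimum at the reactant end of the path at B3LYP-D3(BJ)/def2-SVP in the gas phase, and a single-point refinement on the same geometry yields a barrier of 35.0 kcal/mol in electronic energy above the minimum at the reactant end of the path at ωB97M-V/def2-TZVP//B3LYP-D3(BJ)/def2-SVP in the gas phase. As to the height, the blind forecast of 33.0 kcal/mol for the barrier in electronic energy above the minimum at the reactant end of the path at B3LYP-D3(BJ)/def2-SVP in the gas phase came out 1.4 kcal/mol too low, which counts as a hit. Where along the bond changes does this summit stand? The blind forecast that the transition state would be central holds: judged by how far the bond changes have come, the transition state is central.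

Beyond the summit the same two contacts of C3 are worth reading again, now on the product side: 74% into the stretch of the path in which the bonds change, the electronic energy at B3LYP-D3(BJ)/def2-SVP in the gas phase stands at 24.8 kcal/mol above the minimum at the reactant end of the path; C3-O8 is 1.84 Å long (bond order 0.53), N7-C3 is 2.19 Å long (0.12). Concerning the sequence of the two bonds, the blind forecast that N7-C3 would change before C3-O8 along the path holds: along the path N7-C3 changes before C3-O8. On the profile as a whole, the forecast that the path would run in one stage holds: the path runs in one stage.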